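`N[CH2:2]CC[CH:5]=[O:6]`

The ring of four atoms in which the bonds change is made up of C2, H2, O6 and C5, and the reaction as drawn is `N[CH2:2]CC[CH:5]=[O:6]>>N[CH:2]1CC[CH:5]1[OH:6]`. In the reactant `N[CH2:2]CC[CH:5]=[O:6]`, C2 carries the amino group and two hydrogens, one of them H2, while C5 is the carbon of the aldehyde group and O6 is its oxygen. Two methylene groups separate C2 from C5 along the chain. The product `NC1CCC1O` is a four-membered carbon ring with an amino group and a hydroxyl group on neighbouring carbons. The two structures are isomers: one molecule goes over into one molecule, and no atom enters or leaves.

Setting the two drawings against each other gives the list of changes. C2-C5 forms, O6-H2 forms, and C2-H2 breaks. C5-O6 drops to a single bond. That makes two new bonds, one bond lost and one bond reduced in order, all in the same step. The amino group stays on C2 and appears nowhere in that list. What follows concerns this one step of this one molecule.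

How high does the transition state stand? Where does it lie on the stretch of the path in which the bonds change? Do the bonds change together or one after the other? These are questions for the calculation.

As the convention for all that follows, energies are given in electronic energy at B3LYP-D3(BJ)/def2-SVP in the gas phase, unless something else is named, and a barrier is counted from the minimum at the reactant end of the path. Likewise, bond orders are Wiberg bond orders in the IAO basis.

The hydrogen H2 is the atom to watch in the ring: it has to leave C2 and reach O6, while C2 and C5 have to close on each other. One point on the way up to the transition state shows the three distances side by side. At 49% of the stretch of the path in which the bonds change the electronic energy at B3LYP-D3(BJ)/def2-SVP in the gas phase is 67.3 kcal/mol above the minimum at the reactant end of the path, with C2-C5 at 2.03 Å (bond order 0.15), O6-H2 at 1.66 Å (0.01), C2-H2 at 1.16 Å (0.56).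

The next place to look is the top of the path. The step carries an 87.2 kcal/mol barrier in electronic energy above the minimum at the reactant end of the path at B3LYP-D3(BJ)/def2-SVP in the gas phase. Beside it stands an 87.3 kcal/mol barrier in electronic energy above the minimum at the reactant end of the path at ωB97M-V/def2-TZVP//B3LYP-D3(BJ)/def2-SVP in the gas phase. Where does that top lie? The transition state lies at 67% of the stretch of the path in which the bonds change, and judged by how far the bond changes have come, the transition state is central.

With the position given, the discussion turns to the bonds in the ring at that saddle point. How do the two new bonds stand there against the breaking one? At the transition state, C2-C5 is less advanced than C2-H2, and C2-H2 is further along than O6-H2 at the transition state.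

The whole stretch remains to be taken in. Do the bonds change together or one after the other? Each change has a point at which it stands midway, and these three points can be set side by side: C2-H2 reaches half of its change at 53% of the stretch of the path in which the bonds change, C2-C5 reaches half of its change at 70% of that stretch, and O6-H2 reaches half of its change at 73% of that stretch. As for the profile, the path runs in one stage.

One further point lies beyond the saddle, and the same three distances are the ones to read there. At 95% of the stretch of the path in which the bonds change the electronic energy at B3LYP-D3(BJ)/def2-SVP in the gas phase is 47.9 kcal/mol above the minimum at the reactant end of the path, with C2-C5 at 1.94 Å (bond order 0.82), O6-H2 at 0.98 Å (0.80), C2-H2 at 2.09 Å (0.00). At 95% of that stretch the path is not yet at its end: the energy there lies 32.8 kcal/mol above the minimum at the product end of the path. The calculation gives a reaction energy of 15.1 kcal/mol in electronic energy between the minima at the two ends of the path at B3LYP-D3(BJ)/def2-SVP in the gas phase.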